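Start with what sits at the reacting atoms in the drawing: `CC(C)C/[C:1]([CH3:5])=[CH:7]/[CH:8]=[O:6]>>CC(C)C[C:1](=[CH2:5])/[CH:7]=[CH:8]\[OH:6]`. The step drawn here, read from left to right, is a [1,5] sigmatropic shift of hydrogen from a methyl group, cis to the carbonyl group, to the oxygen of an enone or enal, giving a dienol. Read the reactant with me. It is an enal: C8 is the aldehyde carbon, bearing one hydrogen and double-bonded to O6, and C8 is joined to C7, which bears one hydrogen and is double-bonded to C1. What does C1 carry? It carries an isobutyl group and the methyl group C5, and among the three hydrogens of C5 you find the one named H5. Which bonds change? H5-C5 breaks and H5-O6 forms. C5-C1 rises to a double bond, C1-C7 drops to a single bond, C7-C8 rises to a double bond, and C8-O6 drops to a single bond. And what is new in the product? It is a dienol: C5 is now a methylene end, and O6 bears the former H5 as a hydroxyl group on C8.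

In this class one molecule passes through the saddle point; level, geometries and harmonic frequencies: B3LYP-D3(BJ)/def2-SVP; an ideal gas, 298.15 K, 1 atm; barriers count from the reactant at its lowest located minimum. To the electronic barrier are added the changes in zero-point energy and thermal enthalpy and the entropy term, which is minus the temperature times the change in entropy. On this step a correction of -1.7 kcal/mol links the electronic barrier, 27.5 kcal/mol, to the barrier in free energy, 25.8 kcal/mol. -1.6 kcal/mol is the median correction over 225 of the class's steps, and -2.0 kcal/mol to -1.2 kcal/mol holds four in five of them; the step told here lies inside that range. Expect a further step's barrier in free energy to be its electronic barrier less 1.6 kcal/mol, with a margin of 0.4 kcal/mol, as in at least four of five counted steps of the class. Tried on this step: 27.5 kcal/mol with 1.6 kcal/mol taken off comes to 25.9 kcal/mol; the calculation gives 25.8 kcal/mol: 0.1 kcal/mol off, inside the margin.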